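`CC(=O)/[CH:8]=[CH:1]/[CH:9]=[CH2:3].CCOC[CH:7]=[O:2]`

Start with the ends of the diene. C8 carries an acetyl group, and C3 is a bare methylene end. On the other partner, C7 is the aldehyde carbon with an ethoxymethyl chain on it, and O2 is the aldehyde oxygen. The reaction as drawn is `CC(=O)/[CH:8]=[CH:1]/[CH:9]=[CH2:3].CCOC[CH:7]=[O:2]>>CCOC[C@@H:7]1[CH2:3][CH:9]=[CH:1][C@H:8](C(C)=O)[O:2]1`. Two new bonds form, C3-C7 and C8-O2, and a six-membered ring closes. In that ring C9-C1 rises to a double bond, and C3-C9, C1-C8 and C7-O2 each drop to a single bond.

The step drawn here, read from left to right, is a hetero-Diels-Alder reaction of a diene with a heterodienophile.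

The forecaster reasoned that a carbonyl partner was a reluctant one for an ordinary diene. It reasoned that the acetyl group on C8 would pull electron density out of the diene. The forecaster thought the ethoxy group one carbon away from C7 would give only weak help. From the structures one would expect a concerted barrier with neither partner set up as the electron-rich one. For the overall energy, the forecaster reasoned that two pi bonds would be traded for two sigma bonds. It expected conjugation between the acetyl group and the diene to be lost. It expected the step to run clearly downhill, though less so than a carbon-only version.

What follows is electronic energy at ωB97M-V/def2-TZVP on geometries from B3LYP-D3(BJ)/def2-SVP in the gas phase, with each barrier counted from the separated molecules, wherever nothing else is named. The saddle point of this step stands at a 24.2 kcal/mol barrier at ωB97M-V/def2-TZVP//B3LYP-D3(BJ)/def2-SVP in the gas phase, in electronic energy, above the separated molecules. The blind forecast of 28.0 kcal/mol for the barrier in electronic energy above the separated molecules at ωB97M-V/def2-TZVP//B3LYP-D3(BJ)/def2-SVP in the gas phase lies 3.8 kcal/mol over the calculated value.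

The first correction is zero-point energy, which leaves the count at a 26.8 kcal/mol barrier at ωB97M-V/def2-TZVP//B3LYP-D3(BJ)/def2-SVP in the gas phase, in electronic energy with zero-point energy, above the separated molecules. Enthalpy comes next, with a 25.6 kcal/mol barrier at ωB97M-V/def2-TZVP//B3LYP-D3(BJ)/def2-SVP in the gas phase, in enthalpy, above the separated molecules. Moving on to free energy, the same saddle point stands at a 40.5 kcal/mol barrier at ωB97M-V/def2-TZVP//B3LYP-D3(BJ)/def2-SVP in the gas phase, in free energy (harmonic, 1 atm), above the separated molecules.

The treatment of low modes after Grimme gives each vibration an entropy between that of a harmonic oscillator and that of a free rotor, closer to the rotor the softer the vibration, while zero-point energy and enthalpy stay harmonic. With that treatment the figure is a 41.3 kcal/mol barrier at ωB97M-V/def2-TZVP//B3LYP-D3(BJ)/def2-SVP in the gas phase, in free energy (low modes after Grimme, 1 atm), above the separated molecules. Changing the standard state on the harmonic route gives a 38.6 kcal/mol barrier at ωB97M-V/def2-TZVP//B3LYP-D3(BJ)/def2-SVP in the gas phase, in free energy (harmonic, 1 M), above the separated molecules. The low-mode route then gives a 39.4 kcal/mol barrier at ωB97M-V/def2-TZVP//B3LYP-D3(BJ)/def2-SVP in the gas phase, in free energy (low modes after Grimme, 1 M), above the separated molecules.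

All of these count from the separated molecules. The complex of the two partners is the other zero. Counted from there, the calculation has a 27.4 kcal/mol barrier at ωB97M-V/def2-TZVP//B3LYP-D3(BJ)/def2-SVP in the gas phase, in electronic energy, above the complex of the two partners. In free energy the same zero carries a 31.1 kcal/mol barrier at ωB97M-V/def2-TZVP//B3LYP-D3(BJ)/def2-SVP in the gas phase, in free energy (harmonic, 1 atm), above the complex of the two partners. The geometry calculation can compare the two zeros on its own. Counted from the complex of the two partners the barrier in electronic energy at B3LYP-D3(BJ)/def2-SVP in the gas phase is 5.9 kcal/mol higher than counted from the separated molecules. The depth of the complex is no sharp number here: in a double-zeta basis close partners borrow each other's basis functions, and that lowers both the complex and the transition state by a few kcal/mol against the separated molecules.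

The product is `CCOC[C@@H]1CC=C[C@H](C(C)=O)O1`. The path has a -20.1 kcal/mol reaction energy at ωB97M-V/def2-TZVP//B3LYP-D3(BJ)/def2-SVP in the gas phase, in electronic energy, between the minima at the two ends of the path. The geometry calculation has a -17.1 kcal/mol reaction energy at B3LYP-D3(BJ)/def2-SVP in the gas phase, in electronic energy, between the minima at the two ends of the path. The step has a -26.6 kcal/mol reaction energy at ωB97M-V/def2-TZVP//B3LYP-D3(BJ)/def2-SVP in the gas phase, in electronic energy, between the separate, relaxed molecules of the two sides. The blind forecast of -19.0 kcal/mol for the reaction energy in electronic energy between the separate, relaxed molecules of the two sides at ωB97M-V/def2-TZVP//B3LYP-D3(BJ)/def2-SVP in the gas phase lies 7.6 kcal/mol over the calculated value.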